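Which atoms change partners in this step, and what barrier goes with it?

Start from the drawing, `C[C:5](=O)[O:4]/[CH:1]=[N:2]/C1OCCO1>>C[C:5](=O)[N:2](C1OCCO1)[CH:1]=[O:4]`, and read which groups sit on the reacting atoms.

As drawn, from left to right, this step is a Mumm rearrangement.

C1 carries one hydrogen, a double bond to N2 and a single bond to O4. O4 links C1 to C5, the carbonyl carbon of an acetyl group, whose other partners are a methyl group and a carbonyl oxygen. N2 bears no hydrogen; its other substituent is a five-membered ring of three carbons and two oxygens, attached through the ring carbon that stands between the two oxygens. In the step, N2-C5 forms and O4-C5 breaks. C1-O4 rises to a double bond, and C1-N2 drops to a single bond. The product has N2 bonded to three carbons: C5 of the acetyl group, C1 of a formyl group with O4 as its carbonyl oxygen, and the ring carbon.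

Each barrier stands above the reactant at its lowest located minimum; no structure was relaxed in a solvent model: each such model acts on the gas-phase geometries as they are; every barrier here is an electronic energy at B3LYP-D3(BJ)/def2-SVP. For this step the calculation gives a barrier of 22.8 kcal/mol in a conductor-like polarizable continuum model of acetonitrile and of 22.1 kcal/mol in the SMD (solvation model based on density) continuum model of acetonitrile; that makes a shift of -0.7 kcal/mol. Taking the 155 counted steps of the class together, a median shift of -0.5 kcal/mol is found, and a span of -0.8 kcal/mol to -0.3 kcal/mol for eight of ten; this step is one of the counted; it lies within that span. When a further step of the class is taken up, to get the barrier in the SMD model of acetonitrile, take 0.5 kcal/mol off the one in the conductor-like model of acetonitrile, the margin being 0.3 kcal/mol (so far does the span reach from its median); that margin is on the change of model alone; with 0.3 kcal/mol of margin on 0.5 kcal/mol, eight cases of ten share the sign of the shift, while its size runs from -0.8 kcal/mol to -0.3 kcal/mol. On the present step 22.8 kcal/mol less 0.5 kcal/mol comes out at 22.3 kcal/mol; computed in the SMD model of acetonitrile, the barrier is 22.1 kcal/mol, a distance of 0.2 kcal/mol, inside the margin; without the 0.5 kcal/mol of the rule the gap is 0.7 kcal/mol.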